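Reading `[CH:2]#[N+:5][NH-:8].CC(=O)N(C)[CH:7]=[CH2:6]>>CC(=O)N(C)[C@H:7]1[CH:2]=[N:5][NH:8][CH2:6]1`, the bonds to be made are C2-C7 and N8-C6, and no bond is drawn as broken outright. As drawn, from left to right, this step is a 1,3-dipolar cycloaddition of a nitrile imine to an alkene.

The nitrile imine, `[CH:2]#[N+:5][NH-:8]`, is a chain of three heavy atoms: C2, N5 and N8. C2 carries one hydrogen and is joined to N5 by a triple bond. N5 carries the formal positive charge and bears no hydrogen. N8 carries the formal negative charge and one hydrogen, and it is joined to N5 by a single bond. The alkene, `[CH2:6]=[CH:7]N(C)C(C)=O`, has its double bond between C7 and C6. C6 is a methylene end with two hydrogens. C7 carries one hydrogen and the amide nitrogen, which in turn bears a methyl group and an acetyl group.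

The labels pair the ends this way: C2 of the nitrile imine bonds to C7, the carbon with the amide nitrogen, and N8 bonds to C6, the methylene end. C2-N5 drops to a double bond. C7-C6 drops to a single bond. N5-N8 is drawn as a single bond on both sides of the arrow. At the saddle point the reacting atoms form a ring of five atoms.

The product has a new five-membered ring, running C7, C2, N5, N8, C6. C2 now has its hydrogen and a double bond to N5, N8 has its hydrogen and the new bond to C6, C7 is a drawn stereocentre bearing the amide nitrogen, and the formal charges are gone.

Counted from the separated molecules: electronic energies, gas phase, geometries from B3LYP-D3(BJ)/def2-SVP throughout. Between B3LYP-D3(BJ)/def2-SVP and B3LYP-D3(BJ)/def2-TZVP this step's barrier moves by +2.4 kcal/mol: from 8.4 kcal/mol to 10.8 kcal/mol. In its class, 173 steps computed alike, the same change comes to +2.6 kcal/mol in the median and to between +2.1 kcal/mol and +3.9 kcal/mol in eight of ten: this step lies inside that span. For a next step of this class computed alike: add the class's median to the barrier at B3LYP-D3(BJ)/def2-SVP and allow for 1.3 kcal/mol: in eight of ten or more of these steps the sum lay that near the barrier at B3LYP-D3(BJ)/def2-TZVP. For this step the sum is 11.0 kcal/mol and the barrier at B3LYP-D3(BJ)/def2-TZVP 10.8 kcal/mol: 0.2 kcal/mol apart, within the allowance; taken as it is, the barrier at B3LYP-D3(BJ)/def2-SVP misses that at B3LYP-D3(BJ)/def2-TZVP by 2.4 kcal/mol; this step is one of the 173 steps counted.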